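We start at the reactant end of the path, with two separate molecules on the board and the whole step written out: `C[CH:4]=[N+:3]=[N-:8].CCS[CH:1]=[CH2:9]>>CCS[C@H:1]1[C@@H:4](C)[N:3]=[N:8][CH2:9]1`. The step drawn here, read from left to right, is a 1,3-dipolar cycloaddition of a diazo compound to an alkene. Let us read the left side slowly. In the diazo compound, C4 carries a methyl group and one hydrogen, and it is double-bonded to N3, which is double-bonded in turn to the terminal N8. N3 bears a formal plus charge and N8 a formal minus charge. In the alkene, C1 carries one hydrogen and the sulfur of the ethylthio group, and it is double-bonded to C9, a methylene end.

Now the right side. The product has no formal charge on any atom and holds a five-membered ring, made of three carbons and two nitrogens. Two bonds form: C4-C1 and N8-C9. C4-N3 drops to a single bond, and so does C1-C9. N3-N8 is drawn double on both sides of the arrow. The methyl group stays on C4 and the sulfur stays on C1, so these two substituents sit on neighbouring ring atoms. Every atom of both molecules is still there on the right.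

Before we walk along the path, we fix our terms. Energies are given in electronic energy at B3LYP-D3(BJ)/def2-SVP in the gas phase and a barrier is counted from the complex of the two partners, unless something else is named. Likewise, the bond orders are of Wiberg's kind, in the IAO basis. The path has a single stage.

We keep our eyes on the two pairs that have to join, C4 with C1 and N8 with C9. In the calculation, the point at 2% of the stretch of the path in which the bonds change has an electronic energy at B3LYP-D3(BJ)/def2-SVP in the gas phase of 7.9 kcal/mol above the complex of the two partners, with 2.70 Å for C4-C1 (bond order 0.06), 2.59 Å for N8-C9 (0.06).

Where does the transition state lie? The transition state lies at 41% of the stretch of the path in which the bonds change. How high does it stand? The calculation gives a barrier of 18.5 kcal/mol at B3LYP-D3(BJ)/def2-SVP in the gas phase, in electronic energy, above the complex of the two partners. Right beside it we write a barrier of 20.6 kcal/mol at ωB97M-V/def2-TZVP//B3LYP-D3(BJ)/def2-SVP in the gas phase, in electronic energy, above the complex of the two partners. How far have the two forming bonds changed at the transition state? The two forming bonds have made 35% of their change in bond order at the transition state, on average: by that measure (under 40% early, over 60% late) it is early; where it lies on the way, in per cent of the stretch, is another measure.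

We go on along the path and return to C4 and C1, and to N8 and C9. Next, the point at 51% of the stretch of the path in which the bonds change has an electronic energy at B3LYP-D3(BJ)/def2-SVP in the gas phase of 16.9 kcal/mol above the complex of the two partners, with 2.14 Å for C4-C1 (bond order 0.50), 2.13 Å for N8-C9 (0.47). At 51% of that stretch the path is not yet at its end: the energy there lies 44.1 kcal/mol above the minimum at the product end of the path. The full step has a -27.2 kcal/mol reaction energy at B3LYP-D3(BJ)/def2-SVP in the gas phase, in electronic energy, between the minima at the two ends of the path. B3LYP-D3(BJ)/def2-SVP puts this step's reaction energy too high: on the same geometries ωB97M-V/def2-TZVP gives -34.3 kcal/mol.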